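Begin at the reactant end of the path, before any bond has started to change. What lies in front of you there? Two molecules: the alkene `C[C:1](C(F)(F)F)=[CH2:4]` and the peracid `Fc1c(F)c(F)c([C:10](=[O:9])[O:8][OH:2])c(F)c1F`. Follow the path to its other end and you arrive at `C[C@@:1]1(C(F)(F)F)[CH2:4][O:2]1` and `Fc1c(F)c(F)c([C:10]([OH:9])=[O:8])c(F)c1F`. As drawn, from left to right, this step is an epoxidation of an alkene by a peracid (the Prilezhaev reaction).

Start with the alkene. Its double bond joins C1 and C4. C4 is a methylene end, carrying two hydrogens. And C1? It carries a methyl group and a trifluoromethyl group, and no hydrogen at all. Now turn to the peracid, and read it from its outer end: H2 is bonded to O2, O2 to O8, and O8 to C10. C10 also holds O9 by a double bond, and its remaining bond goes to a benzene ring. That ring carries five fluorine atoms, one on each of its other carbons. You can see that O2 has two neighbours, H2 and O8, and that both of those bonds are lost in this step.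

What has to happen to get from one end of the path to the other? Take O2 and watch it move over to the alkene. C4-O2 forms, C1-O2 forms, and O2-O8 breaks. C4-C1 drops to a single bond. The product from the alkene is an epoxide, a three-membered ring of two carbons and one oxygen. In that product C1 still carries its methyl group and its trifluoromethyl group, and C4 is still a methylene carbon.

And where does H2 go? O2-H2 breaks and H2-O9 forms, which carries the hydrogen over to the oxygen that held the double bond to C10. Look at C10 now. C10-O9 drops to a single bond, and O8-C10 rises to a double bond. The two oxygens on C10 have exchanged their roles, and the fluorinated ring stays on C10 as it was. The product from the peracid is a carboxylic acid. Count it up on the drawn structures: three bonds form, two bonds break, and three further bonds change their order.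

Energies are electronic, at B3LYP-D3(BJ)/def2-SVP in the gas phase, counted from the complex of the two partners; how far a bond has come means the share made of its change in Wiberg bond order between the path's two ends. This step's barrier is 21.7 kcal/mol and its reaction energy -53.3 kcal/mol. The saddle point in numbers: C4-O2 2.02 Å (bond order 0.35), C1-O2 2.08 Å (bond order 0.29), H2-O9 1.62 Å (bond order 0.16), O2-H2 1.01 Å (bond order 0.70) and O2-O8 1.84 Å (bond order 0.51). At the saddle point the several forming and breaking bonds have come 28% of their way on the mean; its class, 120 steps computed alike, has a median of 28%, with eight of ten from 23% to 32%: this step lies inside that span. Cut in two at their median reaction energy, -52.6 kcal/mol, these steps part so: the more downhill half has its saddle points at a median of 27%, the other half at 29%: in this class the bonds have come less far at the saddle points of the more downhill steps; this step is of the more downhill half. Its class beside two others computed alike, in the order of their median reaction energies; each gives that median and the median of how far the bonds have come at the saddle points: this step's class, 120 steps: -52.6 kcal/mol, 28%; a four-electron ring opening of a 2H-oxete, 209 steps: -27.6 kcal/mol, 48%; a [2+2] cycloreversion of a beta-lactone to a ketene and a carbonyl compound, 143 steps: +25.4 kcal/mol, 62%. A next step of this step's class has 5 points to allow for around the class's median: eight of ten or more of its steps keep within that; less far the more downhill that next step is.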